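Student: In `[H]/N=[C:6](/N)[CH2:3][CH2:5][N:8](C)N>>[CH2:3]=[CH2:5].[H]/N=[C:6](/N)[N:8](C)N`, how high is the barrier, and what does the transition state look like?

Tutor: Let me begin where a forecaster began who had nothing but the drawn structures. The forecaster pictured all the bond changes happening in one passage through a puckered ring of four atoms. The forecaster reasoned that such a four-center passage is unfavourable in its orbital topology, so the barrier should stand above that of a six-center retro-ene step. Some relief was expected from polar help: the forecaster thought of C6 as electrophilic and of the lone pair on N8 as a nucleophile, so that the new bond could start to form while the old carbon-nitrogen bond loosened. The forecaster judged this help to be moderate, because the amino group on N8 should make it less nucleophilic and the two nitrogen substituents on C6 should make that carbon less electrophilic. On the geometry, the forecaster expected both breaking bonds to be clearly stretched at the saddle point. The forecaster concluded that the reorganisation of so many bonds should put the transition state in the middle of the path.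

Before any number, read the structures yourself. The reactant `[H]/N=[C:6](/N)[CH2:3][CH2:5][N:8](C)N` has an amidine carbon, C6, which carries an imino group and an amino group. From C6 a chain of two methylene groups, C3 and C5, runs to N8, and N8 bears a methyl group and an amino group. The products are `[CH2:3]=[CH2:5]` and `[H]/N=[C:6](/N)[N:8](C)N`. So the bookkeeping is short: N8-C6 forms, C3-C6 breaks, C5-N8 breaks, and C5-C3 rises to a double bond. The two methylene carbons leave as ethylene, and N8 ends up on the very carbon that the chain has left. The reacting atoms C6, C3, C5 and N8 form a ring of four atoms at the transition state.

Now the geometry, bond by bond. Take the carbon-carbon bond to the amidine carbon. The optimised structures have a C3-C6 distance of 1.52 Å at the reactant end of the path and a C3-C6 distance of 2.41 Å at the transition state. The forecast of 2.10 Å for C3-C6 was 0.31 Å too short.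

Next comes the carbon-nitrogen bond at the other end of the chain. Here the calculation finds a C5-N8 distance of 1.45 Å at the reactant end of the path and a C5-N8 distance of 1.67 Å at the transition state. On this length, the forecast of 2.00 Å for C5-N8 was 0.33 Å too long.

The new bond is the third side of the ring to look at. It shows an N8-C6 distance of 1.56 Å, to be set beside an N8-C6 distance of 1.39 Å at the product end of the path.

Lengths of different kinds of bond are awkward to set against each other, and bond orders give a common scale. A word on definitions: bond orders are Wiberg bond orders in the IAO basis and charges are IAO charges, at B3LYP-D3(BJ)/def2-SVP. On that scale, C3-C6 stands at 76% of its change in bond order at the transition state, and N8-C6 stands at 73% of its change in bond order. For the remaining bond, C5-N8 stands at 32% of its change in bond order. As a single figure for the saddle point, on average the three forming and breaking bonds stand at 60% of their change in bond order. Where that places the saddle point on the path is your second question: the blind forecast that the transition state would be central does not hold: the saddle point is late.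

You may also ask which atoms move as the system crosses the top. The saddle point has a single imaginary frequency of 497i cm-1. Within that mode, C3-C6 makes up 55% of the stretching of the three forming and breaking bonds in the imaginary mode, and C5-N8 makes up 39% of the stretching of the three forming and breaking bonds in the imaginary mode.

That leaves the energy. The convention comes before the numbers: what follows is electronic energy at ωB97M-V/def2-TZVP on geometries from B3LYP-D3(BJ)/def2-SVP in the gas phase wherever nothing else is named, with each barrier counted from the minimum at the reactant end of the path. The two ends of the path are separated by a reaction energy in electronic energy between the minima at the two ends of the path at ωB97M-V/def2-TZVP//B3LYP-D3(BJ)/def2-SVP in the gas phase that comes to 14.2 kcal/mol. The climb itself was evaluated with three functionals: on the geometries optimised at B3LYP-D3(BJ)/def2-SVP, the saddle point's and those of the minima on both sides, the barrier in electronic energy above the minimum at the reactant end of the path in the gas phase comes to 73.0 kcal/mol at B3LYP-D3(BJ)/def2-SVP, 73.1 kcal/mol at M06-2X/def2-TZVP and 73.3 kcal/mol at ωB97M-V/def2-TZVP. Against that last value, the blind forecast of 60.0 kcal/mol for the barrier in electronic energy above the minimum at the reactant end of the path at ωB97M-V/def2-TZVP//B3LYP-D3(BJ)/def2-SVP in the gas phase was 13.3 kcal/mol too low.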